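I read the groups straight off the drawing: `C[C:9](C)=[CH:8]N.C[CH2:4][CH:2]=O>>C[C:9](C)([C@H:8](N)[CH:2]=O)[CH2:4]C`. C9 carries two methyl groups. C8 is its partner in the double bond, and C8 carries the amino group. C2 is the aldehyde carbon. C4 is the methylene carbon next to it, and C4 carries a methyl group. In the product, C9 holds two methyl groups, the ethyl group built on C4, and C8. C8 holds the amino group and the aldehyde group.

Now I count the changes. C4-C9 forms. C2-C8 forms. C4-C2 breaks. C9-C8 drops to a single bond. So the ethyl group leaves C2 and ends up on C9, and C2 ends up on C8. At the saddle point the reacting atoms C2, C4, C8 and C9 form a ring of four atoms. That saddle point and the minima on both sides were optimised at B3LYP-D3(BJ)/def2-SVP. I commit to those geometries.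

Two questions stay open. How high does this saddle point stand above the two separated molecules? How far does that figure differ from level to level? Unless something else is named, an energy here is an electronic energy at B3LYP-D3(BJ)/def2-SVP in the gas phase, and a barrier is counted from the separated molecules. I begin with the level of the geometries, where the step has a barrier in electronic energy above the separated molecules at B3LYP-D3(BJ)/def2-SVP in the gas phase that comes to 59.9 kcal/mol.

Next I keep the geometries and take a single point. This step now has a barrier in electronic energy above the separated molecules at M06-2X/def2-TZVP//B3LYP-D3(BJ)/def2-SVP in the gas phase that comes to 63.4 kcal/mol. Going from B3LYP-D3(BJ)/def2-SVP to M06-2X/def2-TZVP//B3LYP-D3(BJ)/def2-SVP, in electronic energy in the gas phase, raises the barrier, counted from the separated molecules, by 3.5 kcal/mol.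

One level remains, again as a single point on the same geometries. Here the step has a barrier in electronic energy above the separated molecules at ωB97M-V/def2-TZVP//B3LYP-D3(BJ)/def2-SVP in the gas phase that comes to 63.0 kcal/mol. Going from B3LYP-D3(BJ)/def2-SVP to ωB97M-V/def2-TZVP//B3LYP-D3(BJ)/def2-SVP, in electronic energy in the gas phase, raises the barrier, counted from the separated molecules, by 3.1 kcal/mol.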